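`Cl[C:7]1=[CH:5][CH:8]=[CH:1]C1.O=C/[CH:4]=[CH:6]/Cl`

What can be read off the drawings before anything is worked out? Both reactions start from a five-membered ring that carries a diene running C7, C5, C8, C1. The diene `Cl[C:7]1=[CH:5][CH:8]=[CH:1]C1` has a chlorine on C7, and the diene `CC1=CC=CC1` has a methyl group there. The partner is the same in both: `O=C/[CH:4]=[CH:6]/Cl`, with an aldehyde group on C4 and a chlorine on C6. The labelled reactions are `Cl[C:7]1=[CH:5][CH:8]=[CH:1]C1.O=C/[CH:4]=[CH:6]/Cl>>O=C[C@H:4]1[C@@:7]2(Cl)C[C@H:1]([CH:8]=[CH:5]2)[C@@H:6]1Cl` for the chloro member and `C[C:7]1=[CH:5][CH:8]=[CH:1]C1.O=C/[CH:4]=[CH:6]/Cl>>C[C@:7]12C[C@H:1]([CH:8]=[CH:5]1)[C@H:6](Cl)[C@H:4]2C=O` for the methyl member. Two new bonds form, C7-C4 and C1-C6, so the group that varies sits directly on an atom that takes on a new bond. The drawings also demand a shift of the double bonds: C5-C8 rises to a double bond, while C7-C5, C8-C1 and C4-C6 each drop to a single bond.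

What should this one swap do to the barrier? The forecaster reasoned that the barrier would depend mainly on how well the diene could donate into its partner. The forecaster reasoned that a methyl group would be a clean donor and would raise the reactivity of the diene. The forecaster thought that the lone pairs of a chlorine would donate somewhat into the diene; it reasoned that the inductive pull would drain the ring and would retard the addition on balance. The forecaster expected the methyl member to have the lower barrier and guessed a figure for the gap between the two.

The level is ωB97M-V/def2-TZVP//B3LYP-D3(BJ)/def2-SVP in the gas phase and the energies are given in electronic energy, unless something else is named; a barrier is counted from the separated molecules. The members are compared by their exo transition states, and the endo ones are left out. As to which member, the blind forecast that the methyl member would have the lower barrier holds: the barrier in electronic energy above the separated molecules at ωB97M-V/def2-TZVP//B3LYP-D3(BJ)/def2-SVP in the gas phase for the methyl member, 13.4 kcal/mol, is lower than that for the chloro member, 15.2 kcal/mol. The blind forecast of 1.5 kcal/mol for the gap by which the methyl member would lie below the other, both barriers taken in electronic energy above the separated molecules at ωB97M-V/def2-TZVP//B3LYP-D3(BJ)/def2-SVP in the gas phase, came out 0.3 kcal/mol too small, which counts as a hit. Set side by side in the calculation, the barrier in electronic energy above the separated molecules at ωB97M-V/def2-TZVP//B3LYP-D3(BJ)/def2-SVP in the gas phase of the methyl member lies 1.8 kcal/mol below that of the chloro member.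

What has to be known next is what happens at each saddle point. Any talk of how far a bond has come needs a measure, and here by bond order is meant the Wiberg bond order in the IAO basis, at B3LYP-D3(BJ)/def2-SVP. The group that varies sits on C7. The bond to ask about next is C7-C4, with C1-C6 as its counterpart. At the transition state of the chloro member, C7-C4 is less advanced than C1-C6. And with the methyl group on C7? C1-C6 is further along than C7-C4 at the transition state of the methyl member.

How much of its change in bond order has each bond made? The two members are about the same in the mean share of their change in bond order that the two forming bonds have made, the share of its change in bond order that C7-C4 has made and the share of its change in bond order that C1-C6 has made, all at the transition state. How evenly do the two bonds change? The calculation gives a synchronicity of 0.68 at the transition state of the chloro member and a synchronicity of 0.63 at the transition state of the methyl member. And where on the path does the saddle point stand? The transition state is early in both members.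

Where does the step end? The reaction energy in electronic energy between the separate, relaxed molecules of the two sides at ωB97M-V/def2-TZVP//B3LYP-D3(BJ)/def2-SVP in the gas phase for the chloro member, -31.0 kcal/mol, and that for the methyl member, -30.1 kcal/mol, are about the same.

One question remains, and it concerns the level on which the geometries were optimised. The barrier in electronic energy above the separated molecules at B3LYP-D3(BJ)/def2-SVP in the gas phase for the methyl member, 6.4 kcal/mol, is lower than that for the chloro member, 8.0 kcal/mol.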